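Start with the drawing, as with any substrate before planning with it: `O=[C:1]=[CH:7]/[CH:5]=[C:2](/c1ccncc1)[CH:4]=[CH2:3]>>O=[C:1]1[CH2:3][CH:4]=[C:2](c2ccncc2)[CH:5]=[CH:7]1`. On the left, C1 is the ketene carbon and carries the oxygen, and C7 next to it carries one hydrogen. The pyridine ring sits on C2, in the middle of the chain, with C5 on one side and C4 on the other. C3, a bare methylene, is the other end of the chain. C1-C3 is the new bond, and it closes the ring. C1-C7 drops to a single bond, C7-C5 rises to a double bond, C5-C2 drops to a single bond, C2-C4 rises to a double bond, and C4-C3 drops to a single bond. The ketene is gone on the right, and a ring ketone carrying the pyridine ring stands in its place.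

As drawn, from left to right, this step is a six-electron ring closure of a dienylketene to a cyclohexa-2,4-dienone.

What a planner wants to know is plain. How high is the barrier to this closure, and what happens to that figure when the kind of energy changes?

The level is ωB97M-V/def2-TZVP//B3LYP-D3(BJ)/def2-SVP in the gas phase and the energies are given in electronic energy, unless something else is named; a barrier is counted from the minimum at the reactant end of the path. For this closure the calculation finds a barrier of 10.6 kcal/mol in electronic energy above the minimum at the reactant end of the path at ωB97M-V/def2-TZVP//B3LYP-D3(BJ)/def2-SVP in the gas phase. With zero-point energy included, the saddle point has a barrier of 10.6 kcal/mol in electronic energy with zero-point energy above the minimum at the reactant end of the path at ωB97M-V/def2-TZVP//B3LYP-D3(BJ)/def2-SVP in the gas phase. In enthalpy, the step shows a barrier of 9.8 kcal/mol in enthalpy above the minimum at the reactant end of the path at ωB97M-V/def2-TZVP//B3LYP-D3(BJ)/def2-SVP in the gas phase.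

The free energy of activation is the gap in free energy between the saddle point and the starting minimum, the quantity a rate constant depends on. For this step the computed value is a barrier of 11.7 kcal/mol in free energy (harmonic, 1 atm) above the minimum at the reactant end of the path at ωB97M-V/def2-TZVP//B3LYP-D3(BJ)/def2-SVP in the gas phase. Going from electronic energy to free energy (harmonic, 1 atm) at B3LYP-D3(BJ)/def2-SVP in the gas phase raises the barrier, counted from the minimum at the reactant end of the path, by 1.1 kcal/mol. With the low modes handled separately, the closure has a barrier of 11.4 kcal/mol in free energy (low modes after Grimme, 1 atm) above the minimum at the reactant end of the path at ωB97M-V/def2-TZVP//B3LYP-D3(BJ)/def2-SVP in the gas phase. A chemist counting in molar units reads a barrier of 11.7 kcal/mol in free energy (harmonic, 1 M) above the minimum at the reactant end of the path at ωB97M-V/def2-TZVP//B3LYP-D3(BJ)/def2-SVP in the gas phase. Combined with the low-mode treatment, that standard state leaves a barrier of 11.4 kcal/mol in free energy (low modes after Grimme, 1 M) above the minimum at the reactant end of the path at ωB97M-V/def2-TZVP//B3LYP-D3(BJ)/def2-SVP in the gas phase.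

Now to where the step leads. The closure has a -27.8 kcal/mol reaction energy in electronic energy between the minima at the two ends of the path at B3LYP-D3(BJ)/def2-SVP in the gas phase. The step shows a -28.5 kcal/mol reaction energy in electronic energy between the minima at the two ends of the path at ωB97M-V/def2-TZVP//B3LYP-D3(BJ)/def2-SVP in the gas phase.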